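Two new bonds have to be made in `[CH2:7]=[N+:3]=[N-:1].C[C:4](C)=[N:2]C1CC1>>C[C:4]1(C)[CH2:7][N:3]=[N:1][N:2]1C1CC1`, and the careful reader starts by naming them: C7-C4 and N1-N2. No atom is drawn as losing a neighbour outright. C7-N3 drops to a single bond, and C4-N2 drops to a single bond. What sits on the reacting atoms? C4 carries two methyl groups, N2 carries a three-membered carbon ring, and C7 is a bare methylene end. The drawn product holds a five-membered ring built from C7, N3, N1, N2 and C4.

As drawn, from left to right, this step is a 1,3-dipolar cycloaddition of a diazo compound to an imine. Partner A is `[CH2:7]=[N+:3]=[N-:1]`, which bears N1, N3 and C7, and partner B is `C[C:4](C)=[N:2]C1CC1`, which bears N2 and C4.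

The drawing alone leaves several matters open, and each needs its own evidence. How long are the two new contacts at the saddle point, and how long do they end up? The optimised saddle has C7-C4 at 2.08 Å and N1-N2 at 2.23 Å at the transition state. The finished ring has C7-C4 at 1.54 Å at the product end of the path and N1-N2 at 1.37 Å.

Distance alone is an incomplete measure, and a second one is needed beside it: the bond orders are of Wiberg's kind, in the IAO basis and the charges are IAO charges, at B3LYP-D3(BJ)/def2-SVP. Which of the two new bonds has come further? The calculation finds a bond order of 0.44 for C7-C4 at the transition state and a bond order of 0.30 for N1-N2. C7-C4 has covered 45% of the way to its product bond order, and N1-N2 has covered 26% of the way to its product bond order. At the transition state, C7-C4 is further along than N1-N2.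

And the bonds already present, which lose order along the way? The saddle point carries a bond order of 1.20 for C7-N3 at the transition state, a bond order of 1.47 for C4-N2 and a bond order of 2.34 for N3-N1.

Where between reactant and product does this structure lie? The two forming bonds have made 36% of their change in bond order on average, and the transition state is early. Is there any intermediate stop to account for? The path has a single stage.

Which partner gives electrons to the other? Partner A has given up 0.12 e of charge at the transition state, and partner B has taken up 0.12 e of charge at the transition state. The methylene end of partner A has a charge of -0.43 e on C7 at the reactant end of the path, and next comes a charge of -0.29 e on C7 at the transition state.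

Only now can the height be asked for. Here the level is ωB97M-V/def2-TZVP//B3LYP-D3(BJ)/def2-SVP in the gas phase, energies are told in electronic energy and a barrier is measured from the complex of the two partners, save where something else is named. The computed climb is a barrier that comes to 27.3 kcal/mol in electronic energy above the complex of the two partners at ωB97M-V/def2-TZVP//B3LYP-D3(BJ)/def2-SVP in the gas phase. And where does the step end? It closes with a -22.7 kcal/mol reaction energy in electronic energy between the minima at the two ends of the path at ωB97M-V/def2-TZVP//B3LYP-D3(BJ)/def2-SVP in the gas phase.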